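`O=c1o[cH:6][cH:5][cH:2][cH:9]1.c1ccc([CH:3]=[CH2:8])nc1>>O=C1O[C@H:6]2[CH:5]=[CH:2][C@@H:9]1[CH2:8][C@H:3]2c1ccccn1`

`O=c1o[cH:6][cH:5][cH:2][cH:9]1.C1CC1[CH:3]=[CH2:8]>>O=C1O[C@H:6]2[CH:5]=[CH:2][C@@H:9]1[CH2:8][C@H:3]2C1CC1`

Each of the two reactions drawn here, read from left to right, is a Diels-Alder reaction of a 2-pyrone with an alkene.

The single change between the two structures is the group on C3: the 2-pyridyl member carries a 2-pyridyl group there, the cyclopropyl member a cyclopropyl group. The 2-pyridyl group is a six-membered ring of five carbon atoms and one nitrogen atom, joined to the alkene through the ring carbon next to the nitrogen. The cyclopropyl group is a three-membered ring of carbon atoms, joined to the alkene through one of them. The cyclic ester partner is the same in both members: its ring holds the diene C6, C5, C2 and C9, with C6 bonded to the ring oxygen and C9 to the carbonyl carbon. The alkene has its double bond between C8, a methylene end, and C3, which bears the changed group and one hydrogen. Two bonds form in each reaction, C9-C8 and C6-C3, and no bond breaks as drawn. C8-C3, C9-C2 and C5-C6 each drop to a single bond, and C2-C5 rises to a double bond. The changed group therefore sits directly on a reacting atom, one that gains a bond. Each product is a bicyclic lactone: a new carbocycle runs through C6, C5, C2, C9, C8 and C3, the ester bridge links C6 and C9, and the group remains on C3, bonded to the carbon next to C6 in that new ring.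

No lower barrier is named where the two lie within 1.0 kcal/mol; each structure is optimised at B3LYP-D3(BJ)/def2-SVP, and the harmonic frequencies are computed on it at the same level; the level B3LYP-D3(BJ)/def2-SVP and the gas phase hold for every barrier here; a barrier means, for both members, the height above the separated molecules; a zero-point-corrected energy holds the electronic energy and the zero-point energy of the harmonic vibrations. In electronic energy, the 2-pyridyl member has a barrier of 14.7 kcal/mol and the cyclopropyl member one of 17.6 kcal/mol; between the two lies a gap of 2.9 kcal/mol, the 2-pyridyl member being the lower. The 2-pyridyl member comes to a barrier of 16.2 kcal/mol in the zero-point-corrected energy, the cyclopropyl member to one of 19.1 kcal/mol: the two lie 2.9 kcal/mol apart, and the 2-pyridyl member has the lower barrier. The 2-pyridyl member's barrier moves by +1.5 kcal/mol from electronic energy to the zero-point-corrected energy, the cyclopropyl member's by +1.5 kcal/mol; the gap, the cyclopropyl member's barrier less the 2-pyridyl member's, stays at +2.9 kcal/mol: no move, to the tenth. Over 178 counted pairs, made of 125 reactions of this class, 1.5 kcal/mol is the median size of a barrier's move and 0.1 kcal/mol that of a gap's; eight of ten gaps move by 0.2 kcal/mol or less; 128 of the pairs have a gap that is called in electronic energy: in the zero-point-corrected energy the order is kept in 126 of these, turned round in none and too close to call in 2; the count holds this pair too. If a further pair of this class is in question, the gap in the zero-point-corrected energy is usually found within 0.2 kcal/mol of the gap in electronic energy; a single barrier is another matter: its median move, 1.5 kcal/mol, is at least twice the gap's, 0.1 kcal/mol; the 0.2 kcal/mol comes from the spread of the gaps' moves and holds nothing of the error of the harmonic treatment. Here the gap moves by 0.0 kcal/mol and so lies within the 0.2 kcal/mol that eight of ten keep; the pair's order holds: the 2-pyridyl member has the lower barrier in electronic energy and in the zero-point-corrected energy.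

How often such an estimate holds was counted on some computed cases of the class; for further cases it may hold less often.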